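Look at the drawing first. In `Cl[C:4]1=[CH:9][CH:2]=[CH:5]C1` a chlorine stands on C4, and a ring methylene joins C4 to C5, closing a ring of five carbons. In `COC(=O)C[CH:8]=[O:1]` C8 carries one hydrogen, the double bond to O1 and a methylene that leads to the methyl ester. Here is the step as drawn: `Cl[C:4]1=[CH:9][CH:2]=[CH:5]C1.COC(=O)C[CH:8]=[O:1]>>COC(=O)C[C@H:8]1[C@:4]2(Cl)C[C@@H:5]([CH:2]=[CH:9]2)[O:1]1`.

The step drawn here, read from left to right, is a hetero-Diels-Alder reaction of a diene with a heterodienophile.

What changes? C4-C8 and C5-O1 form. C8-O1, C4-C9 and C2-C5 each drop to a single bond, and C9-C2 rises to a double bond. At the transition state the reacting atoms form a ring of six atoms, on the endo path.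

So how high should the climb be, and where should the step end? The forecaster reasoned that the aldehyde would be a poorly activated partner, with the ester group too remote from C8 to help. It argued that a carbon-oxygen double bond should pair poorly with a carbon diene. The forecaster judged that a diene locked in its ring would still be a willing one. The forecaster reasoned that trading a carbon-oxygen pi bond and a carbon-carbon pi bond for two sigma bonds should pay. It expected a smaller gain than with an all-carbon partner. The bridged product and the chlorine at its bridgehead should trim that gain further.

Now to the calculation. Before any value, fix the terms: the level is ωB97M-V/def2-TZVP//B3LYP-D3(BJ)/def2-SVP in the gas phase, the energies are given in electronic energy and a barrier is counted from the separated molecules, unless something else is named. For this saddle point you get a 17.2 kcal/mol barrier above the separated molecules, in electronic energy at ωB97M-V/def2-TZVP//B3LYP-D3(BJ)/def2-SVP in the gas phase. The blind forecast of 26.0 kcal/mol for the barrier in electronic energy above the separated molecules at ωB97M-V/def2-TZVP//B3LYP-D3(BJ)/def2-SVP in the gas phase turned out 8.8 kcal/mol too high.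

From where do you count? The two partners also form a complex, and from that minimum the same saddle point carries a 23.8 kcal/mol barrier above the complex of the two partners, in electronic energy at ωB97M-V/def2-TZVP//B3LYP-D3(BJ)/def2-SVP in the gas phase. How far apart do the two zeros lie on the level of the geometries? Counted from the complex of the two partners the barrier in electronic energy at B3LYP-D3(BJ)/def2-SVP in the gas phase is 10.2 kcal/mol higher than counted from the separated molecules. Keep basis-set superposition in mind: with a double-zeta basis, partners that sit close use each other's basis functions, so the complex and the saddle point both come out a few kcal/mol too low relative to the separated molecules.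

Now hold the structures fixed and change the method. Level after level on the same structures (the saddle point and the minima on both sides, from B3LYP-D3(BJ)/def2-SVP), the barrier in electronic energy above the separated molecules in the gas phase reads 12.5 kcal/mol at B3LYP-D3(BJ)/def2-SVP, 12.3 kcal/mol at B3LYP-D3(BJ)/6-31G(d), 18.0 kcal/mol at B3LYP-D3(BJ)/def2-TZVP, 16.2 kcal/mol at ωB97X-D/def2-SVP and 17.2 kcal/mol at ωB97M-V/def2-TZVP. Try one swap of basis set: set against B3LYP-D3(BJ)/def2-SVP, B3LYP-D3(BJ)/6-31G(d)//B3LYP-D3(BJ)/def2-SVP moves the barrier, counted from the separated molecules, by 0.2 kcal/mol: the two values count as about the same; both barriers are in electronic energy in the gas phase. Try the other: set against B3LYP-D3(BJ)/def2-SVP, B3LYP-D3(BJ)/def2-TZVP//B3LYP-D3(BJ)/def2-SVP raises the barrier, counted from the separated molecules, by 5.5 kcal/mol; both barriers are in electronic energy in the gas phase. Then swap the functional: set against B3LYP-D3(BJ)/def2-SVP, ωB97X-D/def2-SVP//B3LYP-D3(BJ)/def2-SVP raises the barrier, counted from the separated molecules, by 3.7 kcal/mol; both barriers are in electronic energy in the gas phase.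

What about a solvent? Take acetonitrile first: going from the gas phase to a conductor-like polarizable continuum model of acetonitrile at B3LYP-D3(BJ)/def2-SVP, in electronic energy, raises the barrier, counted from the separated molecules, by 1.5 kcal/mol. With the second model, going from the gas phase to the SMD (solvation model based on density) continuum model of acetonitrile at B3LYP-D3(BJ)/def2-SVP, in electronic energy, raises the barrier, counted from the separated molecules, by 2.4 kcal/mol. Toluene comes next: going from the gas phase to a conductor-like polarizable continuum model of toluene at B3LYP-D3(BJ)/def2-SVP, in electronic energy, moves the barrier, counted from the separated molecules, by 0.8 kcal/mol: the two values count as about the same. Its second model completes the set: going from the gas phase to the SMD (solvation model based on density) continuum model of toluene at B3LYP-D3(BJ)/def2-SVP, in electronic energy, raises the barrier, counted from the separated molecules, by 2.0 kcal/mol.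

Where does the step lead? The calculation gives a reaction energy that comes to -14.3 kcal/mol between the separate, relaxed molecules of the two sides, in electronic energy at ωB97M-V/def2-TZVP//B3LYP-D3(BJ)/def2-SVP in the gas phase. The blind forecast of -13.0 kcal/mol for the reaction energy in electronic energy between the separate, relaxed molecules of the two sides at ωB97M-V/def2-TZVP//B3LYP-D3(BJ)/def2-SVP in the gas phase turned out 1.3 kcal/mol too high, which counts as a hit. The path ends with a reaction energy that comes to -7.8 kcal/mol between the minima at the two ends of the path, in electronic energy at ωB97M-V/def2-TZVP//B3LYP-D3(BJ)/def2-SVP in the gas phase. The same two minima show a reaction energy that comes to -2.4 kcal/mol between the minima at the two ends of the path, in electronic energy at B3LYP-D3(BJ)/def2-SVP in the gas phase.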